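At the reactant end of the path the molecule is an open chain, `Fc1cccc([C:4]#[N+:6][N-:9][C:3](C2CC2)=[O:5])c1`, and the step as a whole is drawn as `Fc1cccc([C:4]#[N+:6][N-:9][C:3](C2CC2)=[O:5])c1>>Fc1cccc(-[c:4]2[o:5][c:3](C3CC3)[n:9][n:6]2)c1`.

As drawn, from left to right, this step is a ring closure of an N-acyl nitrile imine to a 1,3,4-oxadiazole.

Read along the chain, C4 carries a benzene ring with a fluorine atom meta to it and is joined by a triple bond to N6, which bears a formal positive charge. N6 is bonded to N9, which bears a formal negative charge. N9 is joined by a single bond to C3, and C3 carries the cyclopropyl group and a double bond to O5. The two ends of this five-atom chain are C4 and O5. The product holds a five-membered ring with two nitrogen atoms and one oxygen atom, and it carries no formal charges. Its ring atoms run C4, O5, C3, N9, N6 and back to C4. O5 is bonded to C3 in the reactant, and in the product O5 is bonded to both C3 and C4. C4-O5 is the one new bond drawn. The remaining changes lie in the drawn bond orders. N9-C3 rises to a double bond. C3-O5 drops to a single bond. C4-N6 is triple on the left of the arrow and double on the right.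

Unless something else is named, barriers are counted from the minimum at the reactant end of the path and given in electronic energy, in the gas phase, at B3LYP-D3(BJ)/def2-SVP. By bond order is meant the Wiberg bond order in the IAO basis, by charge the IAO charge. Along the path the bonds change in one stage.

Where does the transition state lie? The transition state comes at 29% of the stretch of the path in which the bonds change. How far has the bond change come there? Judged by how far the bond change has come at the transition state, 16% (under 40% early, over 60% late), the transition state is early; the per cent of the stretch says where it lies on the way, which is another measure. How high does the path climb to reach that saddle point? The calculation gives a barrier of 6.0 kcal/mol above the minimum at the reactant end of the path, in electronic energy at B3LYP-D3(BJ)/def2-SVP in the gas phase. Beside it stands a barrier of 4.7 kcal/mol above the minimum at the reactant end of the path, in electronic energy at ωB97M-V/def2-TZVP//B3LYP-D3(BJ)/def2-SVP in the gas phase.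

How far apart are C4 and O5 near the middle of the stretch? The point at 51% of the stretch of the path in which the bonds change has an electronic energy at B3LYP-D3(BJ)/def2-SVP in the gas phase of 3.9 kcal/mol above the minimum at the reactant end of the path, with 2.06 Å for C4-O5 (bond order 0.41). At which point of the stretch has C4-O5 come midway in its change? C4-O5 has made half of its change by 63% of the stretch of the path in which the bonds change. What do C4 and O5 show close to the end of the stretch? The point at 97% of the stretch of the path in which the bonds change has an electronic energy at B3LYP-D3(BJ)/def2-SVP in the gas phase of 21.6 kcal/mol below the minimum at the reactant end of the path, with 1.47 Å for C4-O5 (bond order 0.98).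

From the point at 97% of that stretch the energy has 10.5 kcal/mol yet to fall to the minimum at the product end of the path. The step has a reaction energy of -32.1 kcal/mol between the minima at the two ends of the path, in electronic energy at B3LYP-D3(BJ)/def2-SVP in the gas phase. On the same geometries the more reliable ωB97M-V/def2-TZVP gives this step a reaction energy of -41.3 kcal/mol.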